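For `C[CH:9]=[O:7].C[CH2:8][CH:4]=O>>C[CH:9]([O:7][CH:4]=O)[CH2:8]C`, with C8-C9 and C4-O7 to be made and C8-C4 to be broken, what barrier does the step have in two kinds of calculation, and where does it stand among its like? The steps of one class all share one pattern of changing bonds between the same elements; in this step a carbon-carbon bond forms, a carbon-oxygen bond forms, a carbon-carbon bond breaks and a carbon-oxygen double bond becomes a single bond; the members are steps that start from two molecules, taken from a public data set and computed anew. Of a structure only the changing bonds, and which of them have an atom in common, decide on membership; 10 non-hydrogen atoms is the largest member's size.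

The two molecules are acetaldehyde, `C[CH:9]=[O:7]`, and propanal, `C[CH2:8][CH:4]=O`. In acetaldehyde C9 is the carbonyl carbon: it is double-bonded to O7 and bears a methyl group and a hydrogen. In propanal C4 is the carbonyl carbon: it bears a hydrogen and a doubly bonded oxygen of its own, and it is joined to the methylene carbon C8, which bears two hydrogens and a methyl group. C8-C4 breaks, and the propanal skeleton parts into two fragments: C8 with its methyl group, and C4 with its hydrogen and oxygen. C8-C9 forms, C4-O7 forms, and C9-O7 drops to a single bond. At the saddle point C4, O7, C9 and C8 are the ring of four reacting atoms. The product is sec-butyl formate, `C[CH:9]([O:7][CH:4]=O)[CH2:8]C`. Its new links are an ethyl group on C9 through C8 and an ester oxygen, O7, between C9 and C4. C9 now bears four neighbours, and C4 bears no carbon at all.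

Electronic energies in the gas phase, barriers from the separated molecules; both levels on geometries from B3LYP-D3(BJ)/def2-SVP. -5.2 kcal/mol: by so much this step's barrier moves from B3LYP/def2-SVP, 69.0 kcal/mol, to B3LYP-D3(BJ)/def2-SVP, 63.8 kcal/mol. For that change the class's median is -5.4 kcal/mol over 73 steps computed alike; eight of ten lie between -7.3 kcal/mol and -4.3 kcal/mol; this step lies inside that span. The barrier at B3LYP-D3(BJ)/def2-SVP of a next step computed alike is estimated by its barrier at B3LYP/def2-SVP with the class's median added, give or take 1.9 kcal/mol: of the steps counted, eight of ten or more bear that out. With nothing added this step's barriers at B3LYP/def2-SVP and at B3LYP-D3(BJ)/def2-SVP lie 5.2 kcal/mol apart; the sum with the median, 63.6 kcal/mol, is 0.2 kcal/mol off, within the allowance. This step is itself among the 73 steps counted.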